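Which bonds have to be made and broken in `C/[N:9]=[CH:3]/[CH:5]=[C:2](/c1ccoc1)[O:4][SiH:6](C)C>>C[N:9](/[CH:3]=[CH:5]\[C:2](c1ccoc1)=[O:4])[SiH:6](C)C`? Read the two sides and you find them: N9-Si6 forms and O4-Si6 breaks. The step drawn here, read from left to right, is a 1,5-shift of a silyl group from oxygen to nitrogen.

Now take the reactant piece by piece. What is it? You are looking at an imine joined to a silyl enol ether. N9 bears a methyl group and is doubly bonded to C3. C3 bears one hydrogen and is singly bonded to C5, which also bears one hydrogen. C5 is doubly bonded to C2. So N9, C3, C5, C2 and O4 run in an open chain of five atoms, with silicon on O4 at one end and N9 at the other.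

What sits at C2? It bears O4 and a furan ring, attached through a ring carbon that is not bonded to the ring oxygen. How many rings do you count on the left? One, the furan, and it keeps all of its bonds in this step. And what sits at the silicon? Si6 bears one hydrogen and two methyl groups, and all three stay on it. Neither side carries a formal charge.

What happens along the chain? C2-O4 rises to a double bond. N9-C3 drops to a single bond, and C5-C2 drops to a single bond.

What is new in the product? C2 is now a ketone carbon with O4 as its carbonyl oxygen, the middle of the chain carries a carbon-carbon double bond, and N9 bears the silyl group, its methyl group and C3.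

Barriers from the reactant at its lowest located minimum, in electronic energy, in the gas phase, on geometries optimised at B3LYP-D3(BJ)/def2-SVP. This step's barrier is 3.7 kcal/mol at M06-2X/def2-TZVP and 2.9 kcal/mol at ωB97M-V/def2-TZVP: it moves by -0.8 kcal/mol. The class's own record, 49 steps computed alike: a median move of -1.2 kcal/mol, eight of ten from -1.9 kcal/mol to -0.6 kcal/mol: this step lies inside that span. In eight of ten or more of these steps the class's median, added to the barrier at M06-2X/def2-TZVP, gave the barrier at ωB97M-V/def2-TZVP to within 0.7 kcal/mol: on a next step of the class computed alike allow for that much. This step's own sum, 2.5 kcal/mol, misses its barrier at ωB97M-V/def2-TZVP by 0.4 kcal/mol: within the allowance; with nothing added the two barriers lie 0.8 kcal/mol apart; this step is one of the 49 steps counted.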